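Let us begin with the ring of atoms in which the bonds change, and put the whole reaction on the board: `CC(=O)/[CH:3]=[CH:8]/[CH:7]=[CH2:6].Fc1cc(F)cc([CH:5]=[O:2])c1>>CC(=O)[C@@H:3]1[CH:8]=[CH:7][CH2:6][C@@H:5](c2cc(F)cc(F)c2)[O:2]1`.

The step drawn here, read from left to right, is a hetero-Diels-Alder reaction of a diene with a heterodienophile.

At the saddle point the reacting atoms form a ring of six: C3, C8, C7 and C6 from the diene, C5 and O2 from the aldehyde group. Two bonds form, C6-C5 and C3-O2. C5-O2 drops to a single bond, as do C8-C3 and C6-C7, and C7-C8 rises to a double bond. The acetyl group stays on C3, and the aryl ring with its two fluorines stays on C5. The saddle point is exo and s-cis: the non-reacting carbonyl group on C3 has its oxygen on the same side of its bond to C3 as the double bond C8-C3.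

The saddle point and the minima on both sides are optimised at B3LYP-D3(BJ)/def2-SVP, and every other level here is a single point on those geometries. So we have two questions for each level. How high is the barrier, and what is the reaction energy?

The setting, unless another is named: electronic energy, B3LYP-D3(BJ)/def2-SVP, the gas phase, with a barrier measured from the separated molecules. We start with the geometry's own level, where the step has a 21.6 kcal/mol barrier above the separated molecules, in electronic energy at B3LYP-D3(BJ)/def2-SVP in the gas phase. Beside it stands a reaction energy of -20.1 kcal/mol between the separate, relaxed molecules of the two sides, in electronic energy at B3LYP-D3(BJ)/def2-SVP in the gas phase.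

Now we strip off the dispersion term. That leaves a 31.0 kcal/mol barrier above the separated molecules, in electronic energy at B3LYP/def2-SVP//B3LYP-D3(BJ)/def2-SVP in the gas phase. Next to it we write a reaction energy of -11.8 kcal/mol between the separate, relaxed molecules of the two sides, in electronic energy at B3LYP/def2-SVP//B3LYP-D3(BJ)/def2-SVP in the gas phase. What is the dispersion term's share of the barrier? Here, at B3LYP-D3(BJ)/def2-SVP, in electronic energy, the D3(BJ) dispersion term lowers the barrier, counted from the separated molecules, by 9.4 kcal/mol.

Let us change the functional and take M06-2X/6-311+G(d,p). On the same geometries the step has a 24.6 kcal/mol barrier above the separated molecules, in electronic energy at M06-2X/6-311+G(d,p)//B3LYP-D3(BJ)/def2-SVP in the gas phase. Beside it stands a reaction energy of -24.3 kcal/mol between the separate, relaxed molecules of the two sides, in electronic energy at M06-2X/6-311+G(d,p)//B3LYP-D3(BJ)/def2-SVP in the gas phase. Against the geometry's own level, from B3LYP-D3(BJ)/def2-SVP to M06-2X/6-311+G(d,p)//B3LYP-D3(BJ)/def2-SVP the barrier, counted from the separated molecules, rises by 3.0 kcal/mol; both barriers are in electronic energy in the gas phase.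

Then we keep that functional and change the basis set. The board now carries a 26.2 kcal/mol barrier above the separated molecules, in electronic energy at M06-2X/def2-TZVP//B3LYP-D3(BJ)/def2-SVP in the gas phase. Under it we write a reaction energy of -23.0 kcal/mol between the separate, relaxed molecules of the two sides, in electronic energy at M06-2X/def2-TZVP//B3LYP-D3(BJ)/def2-SVP in the gas phase. Against the geometry's own level once more, from B3LYP-D3(BJ)/def2-SVP to M06-2X/def2-TZVP//B3LYP-D3(BJ)/def2-SVP the barrier, counted from the separated molecules, rises by 4.6 kcal/mol; both barriers are in electronic energy in the gas phase.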